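`COC[NH2+:7][BH3-:5].C1CC[C:9](=[O:1])C1`

H7-O1, H5-C9, H7-N7 and B5-H5: which of these have to be made and which have to be broken in `COC[NH2+:7][BH3-:5].C1CC[C:9](=[O:1])C1>>COC[NH:7][BH2:5].C1CC[CH:9]([OH:1])C1`?

The step drawn here, read from left to right, is a transfer of two hydrogens from an amine borane to a carbonyl group.

H7-O1 and H5-C9 are the two bonds that form. H7-N7 and B5-H5 are the two that break. H7 is bound to nitrogen on the reactant side and to oxygen on the product side; H5 is bound to boron on the reactant side and to carbon on the product side.

What are the two reactants? The amine borane `[BH3-:5][NH2+:7]COC` has a methoxymethyl group on N7, a formal positive charge on N7 and a formal negative charge on B5. Two hydrogens stand on N7 and three on B5, and H7 and H5 are one from each set. The carbonyl partner `[O:1]=[C:9]1CCCC1` is cyclopentanone, a ring of five carbons. C9 is its carbonyl carbon and O1 its carbonyl oxygen, and neither of the two bears a hydrogen.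

What are the two products? The boron product `[BH2:5][NH:7]COC` has one hydrogen on N7 and two on B5, and it carries no formal charge on either atom. The other product `[OH:1][CH:9]1CCCC1` is cyclopentanol, with the former H5 on C9 and the former H7 on O1. C9-O1 drops to a single bond.

In this class two molecules become two others; the geometries, the harmonic frequencies and the energies all come from one level, B3LYP-D3(BJ)/def2-SVP in the gas phase; for both reaction energies the reactant side's energy is taken off the product side's: a difference between the separate, relaxed molecules of the two sides; each species counts as an ideal gas at 1 atm, 298.15 K. The electronic reaction energy of this step, -15.0 kcal/mol, becomes -14.0 kcal/mol in free energy: the correction amounts to +1.0 kcal/mol. This correction is made of +1.6 kcal/mol in zero-point energy and thermal enthalpy and -0.6 kcal/mol in the entropy term. Across all classes, over 2,071 computed steps in which two molecules become two others (none larger than 23 non-hydrogen atoms), +1.9 kcal/mol is the median correction, and from +0.1 kcal/mol to +3.7 kcal/mol lie four in five; without a class to go by, the estimate is the electronic reaction energy plus 1.9 kcal/mol, give or take 1.8 kcal/mol. A step run backwards has the opposite correction, though, so that estimate holds only for steps like those counted. For the 296 steps counted in this class alone the correction has a median of +2.2 kcal/mol and spans +1.1 kcal/mol to +2.9 kcal/mol in four cases of five; this step's own correction lies under that range. The reaction energy in free energy of a further step of this class is estimated by its electronic reaction energy plus 2.2 kcal/mol, the margin being 1.1 kcal/mol, that range's farthest reach from its median; both margins are on the correction between the two kinds of energy, neither on the level's own error. On this step, by the count of molecules alone, -15.0 kcal/mol plus 1.9 kcal/mol gives -13.1 kcal/mol, 0.9 kcal/mol from the computed -14.0 kcal/mol: inside the count's margin of 1.8 kcal/mol. By the class's rule the estimate is -15.0 kcal/mol plus 2.2 kcal/mol, or -12.8 kcal/mol: a gap of 1.2 kcal/mol to the computed -14.0 kcal/mol, outside that rule's margin of 1.1 kcal/mol; on this step the rule by the count of molecules is the closer of the two.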